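`CO[C@H:9]([CH:5]=[CH2:7])[O:8][C:6](N(C)C)=[CH2:2]`

Notes to self on this rearrangement. C2-C7 forms and O8-C9 breaks; those are the two bonds that are made and broken as drawn. Around them the drawn structures shift as well: C6-O8 rises to a double bond, C9-C5 rises to a double bond, C2-C6 drops to a single bond, C5-C7 drops to a single bond. The labelled reaction is `CO[C@H:9]([CH:5]=[CH2:7])[O:8][C:6](N(C)C)=[CH2:2]>>CO/[CH:9]=[CH:5]\[CH2:7][CH2:2][C:6](N(C)C)=[O:8]`.

Reading the reactant `CO[C@H:9]([CH:5]=[CH2:7])[O:8][C:6](N(C)C)=[CH2:2]`: O8 links C9 and C6. C9 carries a methoxy group and the vinyl group made of C5 and C7. C6 carries the dimethylamino group and the methylene end C2. So the chain runs C2, C6, O8, C9, C5, C7, and the two carbons at its ends are the ones that get joined. In the product `CO/[CH:9]=[CH:5]\[CH2:7][CH2:2][C:6](N(C)C)=[O:8]` C6 is the carbonyl carbon of a dimethylamide group, and C9 and C5 make up an enol ether double bond that still bears the methoxy group.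

At the saddle point the reacting atoms form a ring of six atoms, and its shape is a chair. The geometry's own level is B3LYP-D3(BJ)/def2-SVP, in the gas phase; the saddle point and the minima on both sides were optimised there, and every other level is a single point on those structures.

What I want to keep from this: how high is the barrier at the geometry's own level? What does each of the other three levels do to that number, and by how much? How does the reaction energy come out at each of them?

Convention, so I do not trip over it when I reread this: unless something else is named, an energy here is an electronic energy at B3LYP-D3(BJ)/def2-SVP in the gas phase, and a barrier is counted from the reactant at its lowest located minimum.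

Shifts come ahead of the barriers themselves. Same functional name with the other basis set: set against B3LYP-D3(BJ)/def2-SVP, B3LYP-D3(BJ)/6-31G(d)//B3LYP-D3(BJ)/def2-SVP moves the barrier, counted from the reactant at its lowest located minimum, by 1.0 kcal/mol, which counts as about the same, both in electronic energy in the gas phase. Next level in my order: set against B3LYP-D3(BJ)/def2-SVP, M06-2X/6-311+G(d,p)//B3LYP-D3(BJ)/def2-SVP raises the barrier, counted from the reactant at its lowest located minimum, by 5.8 kcal/mol, both in electronic energy in the gas phase. Then the remaining one: set against B3LYP-D3(BJ)/def2-SVP, PBE0-D3(BJ)/def2-TZVP//B3LYP-D3(BJ)/def2-SVP raises the barrier, counted from the reactant at its lowest located minimum, by 1.6 kcal/mol, both in electronic energy in the gas phase.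

Now the barriers, levels in the same order: with the saddle point and the minima on both sides kept as optimised at B3LYP-D3(BJ)/def2-SVP, the barrier in electronic energy above the reactant at its lowest located minimum in the gas phase comes to 20.1 kcal/mol at B3LYP-D3(BJ)/def2-SVP, 19.1 kcal/mol at B3LYP-D3(BJ)/6-31G(d), 25.9 kcal/mol at M06-2X/6-311+G(d,p) and 21.6 kcal/mol at PBE0-D3(BJ)/def2-TZVP.

Reaction energies, kept apart from the barriers. For the geometry's own level the calculation finds a -32.6 kcal/mol reaction energy in electronic energy between the separate, relaxed molecules of the two sides at B3LYP-D3(BJ)/def2-SVP in the gas phase. The single point with the other basis set has a -33.1 kcal/mol reaction energy in electronic energy between the separate, relaxed molecules of the two sides at B3LYP-D3(BJ)/6-31G(d)//B3LYP-D3(BJ)/def2-SVP in the gas phase. Next in the order comes a -30.8 kcal/mol reaction energy in electronic energy between the separate, relaxed molecules of the two sides at M06-2X/6-311+G(d,p)//B3LYP-D3(BJ)/def2-SVP in the gas phase. The remaining single point yields a -33.1 kcal/mol reaction energy in electronic energy between the separate, relaxed molecules of the two sides at PBE0-D3(BJ)/def2-TZVP//B3LYP-D3(BJ)/def2-SVP in the gas phase.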